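`CCC(=O)C1(C)CC[C:4](=[O+:3][O-:9])CC1`

C4-O9 has to be made and C4-O3 drops to a single bond in this reaction: `CCC(=O)C1(C)CC[C:4](=[O+:3][O-:9])CC1>>CCC(=O)C1(C)CC[C:4]2(CC1)[O:3][O:9]2`. As drawn, from left to right, this step is a closure of a carbonyl oxide to a dioxirane.

The molecule on the left is built on a six-membered carbon ring. Opposite C4 in that ring stands a carbon with a methyl group and a propanoyl group, the ketone of the molecule. C4 is the carbon of the carbonyl oxide and carries no hydrogen, on either side of the arrow. It has a double bond to O3 and no bond to O9, which is the end atom of an open chain of three atoms running from C4 through O3. The drawing puts a formal plus charge on O3 and a formal minus charge on O9. On the right, O9 is bonded to C4 and to O3, and the drawing has a formal charge on neither oxygen. No bond is drawn as broken, and the atoms all stay in one molecule. The molecule on the right is a dioxirane: it holds a three-membered ring of one carbon and two oxygens. The carbon of that small ring is also a member of the six-membered carbon ring, and the two rings meet at this one shared atom as a spiro centre.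

Energies, geometries and harmonic frequencies alike come from B3LYP-D3(BJ)/def2-SVP, gas phase; both reaction energies are taken between the reactant and the product, each at its lowest located minimum, the reactant side's energy being taken off the product side's; throughout this class one molecule becomes another. The correction of this step is +0.8 kcal/mol: its reaction energy is -20.6 kcal/mol in electronic energy and -19.8 kcal/mol with zero-point energy. With the count of molecules unchanged no vibration is won from free motion or lost to it; each vibration holds zero-point energy even at absolute zero, and the correction comes from how stiff the vibrations are on either side. Over 17,607 computed steps of every class in which one molecule becomes another (up to 26 non-hydrogen atoms), 0.0 kcal/mol is the median correction, and from -0.9 kcal/mol to +1.9 kcal/mol lie four in five; so the rule by the count of molecules reads, for a step of no known class: its electronic reaction energy unchanged, with 1.9 kcal/mol as the margin. Taken by itself, this class has 32 counted steps with a median correction of +0.6 kcal/mol, and +0.3 kcal/mol to +0.8 kcal/mol holds four in five; this step lies at the upper end of that range. The class's rule gives a further step's reaction energy with zero-point energy as its electronic reaction energy plus 0.6 kcal/mol, and its margin is 0.3 kcal/mol, that range's farthest reach from its median, which covers at least four in five of the counted steps; what the margin covers is the correction's spread, not the error of a reaction energy. This step by the count of molecules: -20.6 kcal/mol unchanged, against -19.8 kcal/mol from the calculation, a gap of 0.8 kcal/mol, inside the count's margin of 1.9 kcal/mol. The class's rule on this step: -20.6 kcal/mol plus 0.6 kcal/mol gives -20.0 kcal/mol, which lies 0.2 kcal/mol from the computed -19.8 kcal/mol, inside the class's margin of 0.3 kcal/mol; the nearer estimate is the class's.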